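What has to be known first is what sits on the reacting atoms, and the step as drawn shows it: `N#C[C:5]1=[C:2](C#N)[C@@:3]2(C=O)[CH:9]=[CH:10][C@@H:8]1[CH2:11][CH2:1]2>>N#C[c:5]1[c:2](C#N)[c:3](C=O)[cH:9][cH:10][cH:8]1.[CH2:11]=[CH2:1]`. C3 carries the aldehyde group, and its neighbour C2 carries a cyano group. C5 carries the second cyano group and is bonded to C8, which bears a hydrogen. C1 and C11 are methylene carbons. C3-C1 and C8-C11 are the bonds that break. C1 and C11 leave as `C=C`, and the remaining carbons stay behind as the ring of `N#Cc1cccc(C=O)c1C#N`.

As drawn, from left to right, this step is a retro-Diels-Alder loss of an alkene from a bicyclooctadiene to an arene.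

How high should the climb be? The forecaster reasoned that two strong carbon-carbon bonds would stretch before the stabilisation of the new ring was felt. It expected little reorganisation beyond that stretching. It also expected the two cyano groups and the aldehyde to lower the barrier somewhat. And the balance of the whole step? The forecaster judged that the gain of the new ring would outweigh trading two sigma bonds for one pi bond. It concluded that the step should release energy.

Which energy, then, and counted from where? Energies are given in electronic energy at ωB97M-V/def2-TZVP//B3LYP-D3(BJ)/def2-SVP in the gas phase and a barrier is counted from the reactant at its lowest located minimum, unless something else is named. The saddle point stands at a 33.5 kcal/mol barrier at ωB97M-V/def2-TZVP//B3LYP-D3(BJ)/def2-SVP in the gas phase, in electronic energy, above the reactant at its lowest located minimum. The blind forecast of 35.0 kcal/mol for the barrier in electronic energy above the reactant at its lowest located minimum at ωB97M-V/def2-TZVP//B3LYP-D3(BJ)/def2-SVP in the gas phase lies 1.5 kcal/mol over the calculated value and counts as a hit.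

Where else could the count start? The path has a second starting point, which yields a 33.5 kcal/mol barrier at ωB97M-V/def2-TZVP//B3LYP-D3(BJ)/def2-SVP in the gas phase, in electronic energy, above the minimum at the reactant end of the path.

What happens when the geometries stay and the level changes? With the saddle point and the minima on both sides kept as optimised at B3LYP-D3(BJ)/def2-SVP, the barrier in electronic energy above the reactant at its lowest located minimum in the gas phase comes to 26.5 kcal/mol at B3LYP-D3(BJ)/def2-SVP, 30.3 kcal/mol at M06-2X/def2-TZVP, 33.4 kcal/mol at ωB97X-D/def2-TZVP and 33.5 kcal/mol at ωB97M-V/def2-TZVP. Taken one shift at a time, from B3LYP-D3(BJ)/def2-SVP to M06-2X/def2-TZVP//B3LYP-D3(BJ)/def2-SVP the barrier, counted from the reactant at its lowest located minimum, rises by 3.8 kcal/mol; both barriers are in electronic energy in the gas phase. Likewise, from B3LYP-D3(BJ)/def2-SVP to ωB97X-D/def2-TZVP//B3LYP-D3(BJ)/def2-SVP the barrier, counted from the reactant at its lowest located minimum, rises by 6.9 kcal/mol; both barriers are in electronic energy in the gas phase.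

What does a surrounding medium do? Going from the gas phase to a conductor-like polarizable continuum model of acetonitrile at B3LYP-D3(BJ)/def2-SVP, in electronic energy, moves the barrier, counted from the reactant at its lowest located minimum, by 1.0 kcal/mol: the two values count as about the same; going from the gas phase to the SMD (solvation model based on density) continuum model of acetonitrile at B3LYP-D3(BJ)/def2-SVP, in electronic energy, moves the barrier, counted from the reactant at its lowest located minimum, by 0.2 kcal/mol: the two values count as about the same. Two further models remain: going from the gas phase to a conductor-like polarizable continuum model of toluene at B3LYP-D3(BJ)/def2-SVP, in electronic energy, moves the barrier, counted from the reactant at its lowest located minimum, by 0.5 kcal/mol: the two values count as about the same; going from the gas phase to the SMD (solvation model based on density) continuum model of toluene at B3LYP-D3(BJ)/def2-SVP, in electronic energy, moves the barrier, counted from the reactant at its lowest located minimum, by 0.2 kcal/mol: the two values count as about the same.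

And where does the step lead? The path closes with a -0.2 kcal/mol reaction energy at ωB97M-V/def2-TZVP//B3LYP-D3(BJ)/def2-SVP in the gas phase, in electronic energy, between the minima at the two ends of the path. The calculation also holds a -5.4 kcal/mol reaction energy at B3LYP-D3(BJ)/def2-SVP in the gas phase, in electronic energy, between the minima at the two ends of the path. The balance stands at a 3.3 kcal/mol reaction energy at ωB97M-V/def2-TZVP//B3LYP-D3(BJ)/def2-SVP in the gas phase, in electronic energy, between the separate, relaxed molecules of the two sides. The blind forecast of -22.0 kcal/mol for the reaction energy in electronic energy between the separate, relaxed molecules of the two sides at ωB97M-V/def2-TZVP//B3LYP-D3(BJ)/def2-SVP in the gas phase lies 25.3 kcal/mol under the calculated value.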